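`C[C:5]1=[CH:6][CH:10]=[C:3](C(F)(F)F)[CH2:9][CH2:12]1.N#C/[CH:4]=[CH:1]/C#N`

At the whiteboard we start with four bonds to hydrogen: H9-C9 and C12-H12 have to break, and H9-C4 and H12-C1 have to form, in the reaction `C[C:5]1=[CH:6][CH:10]=[C:3](C(F)(F)F)[CH2:9][CH2:12]1.N#C/[CH:4]=[CH:1]/C#N>>C[c:5]1[cH:6][cH:10][c:3](C(F)(F)F)[cH:9][cH:12]1.N#C[CH2:4][CH2:1]C#N`. As drawn, from left to right, this step is a transfer of two hydrogens from a dihydroarene to an alkene, drawn as one step.

Let us read the left side slowly. The dihydroarene `C[C:5]1=[CH:6][CH:10]=[C:3](C(F)(F)F)[CH2:9][CH2:12]1` has a six-membered ring. Its two saturated ring carbons are C9 and C12, neighbours in the ring. Each carries two hydrogens, and the ones we follow are H9 on C9 and H12 on C12. The trifluoromethyl group stands on C3, the ring neighbour of C9, and the methyl group stands on C5, the ring neighbour of C12. The two ring double bonds, as drawn, are C5-C6 and C10-C3. The alkene `N#C/[CH:4]=[CH:1]/C#N` carries one cyano group on each of C4 and C1, and its double bond is C4-C1. On the right stand `C[c:5]1[cH:6][cH:10][c:3](C(F)(F)F)[cH:9][cH:12]1` and `N#C[CH2:4][CH2:1]C#N`. H9 ends up on C4 and the former H12 on C1, and C4-C1 drops to a single bond. Inside the ring the drawn bonds change as well, and C9-C12 gains double-bond character. Several things stay open, and we take each in its place.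

Energies are given in electronic energy at B3LYP-D3(BJ)/def2-SVP in the gas phase and a barrier is counted from the complex of the two partners, unless something else is named. Bond orders are Wiberg bond orders in the IAO basis.

Now we watch H9 and H12, the two atoms that change partners: once 4% of the stretch of the path in which the bonds change lies behind, the electronic energy at B3LYP-D3(BJ)/def2-SVP in the gas phase has come to 13.8 kcal/mol above the complex of the two partners; H9-C4 measures 1.92 Å (bond order 0.05), H12-C1 measures 1.98 Å (0.05), H9-C9 measures 1.10 Å (0.87), C12-H12 measures 1.11 Å (0.88).

Where on the way does the transition state lie? 49% of the stretch of the path in which the bonds change lies before the transition state. How high does it lie? The climb comes out as a barrier of 28.6 kcal/mol at B3LYP-D3(BJ)/def2-SVP in the gas phase, in electronic energy, above the complex of the two partners. Right beside it we write a barrier of 36.5 kcal/mol at ωB97M-V/def2-TZVP//B3LYP-D3(BJ)/def2-SVP in the gas phase, in electronic energy, above the complex of the two partners. How far have the bond changes come at that point? Judged by how far the bond changes have come at the transition state, 41% on average (under 40% early, over 60% late), the transition state is central; the per cent of the stretch says where it lies on the way, which is another measure. The path runs in one stage.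

Do H9-C9 and C12-H12, the two bonds on the ring, change together or one after the other? Along the path H9-C9 and C12-H12 change together.

Now we look at C4 and C1, the two alkene carbons, and at their new partners H9 and H12: once 74% of the stretch of the path in which the bonds change lies behind, the electronic energy at B3LYP-D3(BJ)/def2-SVP in the gas phase has come to 1.8 kcal/mol above the complex of the two partners; H9-C4 measures 1.11 Å (bond order 0.80), H12-C1 measures 1.12 Å (0.79), H9-C9 measures 1.67 Å (0.11), C12-H12 measures 1.69 Å (0.12). At 74% of that stretch the path is not yet at its end: the energy there lies 36.2 kcal/mol above the minimum at the product end of the path. The calculation gives a -34.4 kcal/mol reaction energy at B3LYP-D3(BJ)/def2-SVP in the gas phase, in electronic energy, between the minima at the two ends of the path.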